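The forecaster thought first of the ring in `FC(F)(F)c1cccc(-[n:1]2[n:4][n:9][c:7](C(F)(F)F)[n:2]2)c1>>FC(F)(F)c1cccc([N-:1][N+:2]#[C:7]C(F)(F)F)c1.[N:4]#[N:9]`. The step drawn here, read from left to right, is a loss of dinitrogen from a 2,5-disubstituted tetrazole to a nitrile imine. The reactant has a five-membered ring. Around it, N1 is bonded to N4, N4 to N9, N9 to C7, C7 to N2 and N2 back to N1. N1 carries an aryl group with a trifluoromethyl group at its meta position, and C7 carries a second trifluoromethyl group. C7-N9 and N1-N4 break, and N4 and N9 leave as dinitrogen. The drawn product keeps N1 bonded to N2, with a formal negative charge on N1, a formal positive charge on N2 and a triple bond between N2 and C7.

The forecaster reasoned that the ring would have to surrender its stabilisation before the dinitrogen molecule was formed. It reasoned that this cost would make up the main part of the barrier. It judged that the trifluoromethyl group on C7 would do little to lower the barrier. It reasoned that the aryl group on N1 would spread the developing negative charge and would stabilise the product side somewhat. In the forecaster's view the two substituents would roughly cancel. The forecaster reasoned that lone-pair repulsion would weaken N1-N4. It expected the aryl-bearing nitrogen to begin delocalizing charge early. It expected N1-N4 to stretch less than C7-N9, since the carbon end would have to move further before dinitrogen could detach. The forecaster reasoned that both bonds would be stretched to a comparable extent on the way to dissociation. It judged that the product would lie not strongly below the reactant in electronic energy. It concluded that the transition state would be central.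

Unless something else is named, an energy here is an electronic energy with zero-point energy at M06-2X/def2-TZVP on geometries from B3LYP-D3(BJ)/def2-SVP in the gas phase, and a barrier is counted from the reactant at its lowest located minimum. For this step the calculation gives a barrier in electronic energy with zero-point energy above the reactant at its lowest located minimum at M06-2X/def2-TZVP//B3LYP-D3(BJ)/def2-SVP in the gas phase that comes to 42.9 kcal/mol. The blind forecast of 40.0 kcal/mol for the barrier in electronic energy with zero-point energy above the reactant at its lowest located minimum at M06-2X/def2-TZVP//B3LYP-D3(BJ)/def2-SVP in the gas phase lies 2.9 kcal/mol under the calculated value. Across the whole step the calculation arrives at a reaction energy in electronic energy with zero-point energy between the separate, relaxed molecules of the two sides at M06-2X/def2-TZVP//B3LYP-D3(BJ)/def2-SVP in the gas phase that comes to 14.2 kcal/mol.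

Now the geometry, one ring bond at a time. The reactant has C7-N9 measuring 1.35 Å at the reactant end of the path and N1-N4 measuring 1.34 Å. The stretched ring comes with C7-N9 measuring 1.77 Å at the transition state. For the carbon-nitrogen bond, the forecast of 2.05 Å for C7-N9 is 0.28 Å longer than the calculated value. The nitrogen-nitrogen bond shows N1-N4 measuring 2.33 Å. The forecast of 1.90 Å for N1-N4 is 0.43 Å shorter than the calculated value. The guess that N1-N4 would stretch less than C7-N9 does not hold, and the bonds are stretched less evenly than forecast.

Bond orders give a second view of the same structure. The bond orders are of Wiberg's kind, in the IAO basis and the charges are IAO charges, at B3LYP-D3(BJ)/def2-SVP. The two breaking bonds come to a C7-N9 bond order of 0.53 at the transition state and an N1-N4 bond order of 0.23. Two of the bonds that remain come to a C7-N2 bond order of 1.81 and an N4-N9 bond order of 2.60. Next come the two nitrogen atoms that leave. They begin with a charge of -0.09 e on N4 at the reactant end of the path and a charge of -0.18 e on N9. They then carry a charge of 0.00 e on N4 at the transition state and a charge of 0.00 e on N9. C7, at the other end of the breaking bond, shows a charge of 0.12 e on C7 at the reactant end of the path and then a charge of 0.01 e on C7 at the transition state.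

The path runs in two stages through a single transition state, with no minimum between them. Along the path C7-N9 lags behind N1-N4. In numbers, C7-N9 has made 61% of its change in bond order at the transition state, and N1-N4 has made 82% of its change in bond order. The structure has a synchronicity of 0.85 at the transition state. On average the two breaking bonds stand at 71% of their change in bond order at the transition state. As for the position of the transition state on the path, the blind forecast that the transition state would be central does not hold: this is a late transition state.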